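`[CH:8]#[N+:4][O-:2].O=C(c1ccco1)[CH:5]=[CH2:7]`

Let us start with what stands on the board. On one side we have a three-atom chain, C8, N4 and O2, with a hydrogen on C8, a formal positive charge on N4 and a formal negative charge on O2. On the other side we have a vinyl group, C5 and C7, where C7 is a methylene end and C5 carries a ketone carbonyl that in turn bears a furan ring. To fix names, partner A is `[CH:8]#[N+:4][O-:2]`, which bears O2, N4 and C8, and partner B is `[CH2:7]=[CH:5]C(=O)c1ccco1`, which bears C5 and C7. The whole change is `[CH:8]#[N+:4][O-:2].O=C(c1ccco1)[CH:5]=[CH2:7]>>O=C(c1ccco1)[C@H:5]1[CH:8]=[N:4][O:2][CH2:7]1`.

Which bonds have to change? C8-C5 forms and O2-C7 forms, so a ring of five atoms closes. C8-N4 drops to a double bond, and C5-C7 drops to a single bond. The acyl group ends up on the ring carbon next to C8.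

What would one say from the structures alone? The forecaster reasoned that overlap at the carbon end of the chain should be the larger one, and it reasoned that the bond to the conjugated carbon would be the stronger of the two. It therefore expected C8-C5 to be further along at the saddle point and the oxygen end to trail at a greater distance. For the barrier, the forecaster thought that the cost of bringing two molecules to one place should be weighed against the help that the acyl group would give.

Now the geometry. The optimised saddle point, with the ketone carbonyl s-cis to the reacting C5-C7 double bond, shows C8-C5 at 2.23 Å and O2-C7 at 2.24 Å at the transition state. On the carbon-carbon contact, the forecast of 2.20 Å for C8-C5 was 0.03 Å too short, which counts as a hit. The forecast of 2.42 Å for O2-C7 was 0.18 Å too long.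

How far has each bond come? Here we need a convention: bond orders are Wiberg bond orders in the IAO basis and charges are IAO charges, at B3LYP-D3(BJ)/def2-SVP. By that count, C8-C5 stands at 29% of its change in bond order at the transition state, and O2-C7 stands at 29% of its change in bond order. As for which of the two has the advantage, the blind forecast that C8-C5 would be further along than O2-C7 at the transition state does not hold: at the transition state, C8-C5 and O2-C7 are about equally far along. Where does this point lie between the two ends? The transition state is early.

What does it cost to bend each partner into shape? First the convention for energies: energies are given in free energy (harmonic, 1 atm) at ωB97M-V/def2-TZVP//B3LYP-D3(BJ)/def2-SVP in the gas phase, unless something else is named, and a barrier is counted from the separated molecules. In the calculation, the electronic distortion energy of partner B at B3LYP-D3(BJ)/def2-SVP in the gas phase, 3.7 kcal/mol, is smaller than that of partner A, 18.6 kcal/mol.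

How high is the climb? The saddle point stands for a 24.4 kcal/mol barrier in free energy (harmonic, 1 atm) above the separated molecules at ωB97M-V/def2-TZVP//B3LYP-D3(BJ)/def2-SVP in the gas phase. The step ends with a reaction energy of -30.5 kcal/mol in free energy (harmonic, 1 atm) between the separate, relaxed molecules of the two sides at ωB97M-V/def2-TZVP//B3LYP-D3(BJ)/def2-SVP in the gas phase. For the height, the blind forecast of 18.5 kcal/mol for the barrier in free energy (harmonic, 1 atm) above the separated molecules at ωB97M-V/def2-TZVP//B3LYP-D3(BJ)/def2-SVP in the gas phase was 5.9 kcal/mol too low.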